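`Brc1ccc(S[C:1]([O:5][CH2:4][CH:2]=[CH2:3])=[S:8])cc1>>Brc1ccc(S[C:1](=[O:5])[S:8][CH2:3][CH:2]=[CH2:4])cc1`

`O=[N+]([O-])c1ccc(S[C:1]([O:5][CH2:4][CH:2]=[CH2:3])=[S:8])cc1>>O=[N+]([O-])c1ccc(S[C:1](=[O:5])[S:8][CH2:3][CH:2]=[CH2:4])cc1`

As drawn, from left to right, either reaction is a [3,3] rearrangement of an O-allylic thiono compound to the S-allylic thiolo compound, drawn as one step.

The single change between the two structures lies on the benzene ring: the 4-bromophenyl member carries a bromine atom where the 4-nitrophenyl member carries a nitro group. That group stands on the ring carbon opposite the one bonded to an unlabelled sulfur atom. In both reactants, C1 has a double bond to S8 and single bonds to O5 and to the unlabelled sulfur, which links C1 to the ring. O5 bears an allyl chain, in which C4 is the methylene carbon, C2 the middle carbon and C3 the terminal alkene carbon.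

The bond changes are the same in both reactions. S8-C3 forms and O5-C4 breaks. C1-O5 rises to a double bond, and S8-C1 drops to a single bond. In the chain, C2-C3 drops to a single bond, and C4-C2 rises to a double bond. The reacting atoms form a ring of six atoms, C1, O5, C4, C2, C3 and S8, in a chair at the transition state.

The changed group stands on none of these six atoms and on no atom next to one of them: the unlabelled sulfur and the benzene ring lie between it and C1. In each product, C1 is a carbonyl carbon, double-bonded to O5 and single-bonded to both sulfur atoms, and S8 carries the allyl chain through C3. The product of the 4-bromophenyl member keeps its bromine atom, and that of the 4-nitrophenyl member keeps its nitro group.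

All barriers here come from one level, B3LYP-D3(BJ)/def2-SVP, in the gas phase; the geometries come from B3LYP-D3(BJ)/def2-SVP for both kinds of energy, the harmonic frequencies from the same level; either member's barrier starts from the reactant at its lowest located minimum; two barriers that lie 1.0 kcal/mol or less apart count as too close to call; the free energies are for 298.15 K, each molecule taken as an ideal gas at 1 atm.

For the 4-bromophenyl member the barrier in electronic energy is 26.4 kcal/mol, for the 4-nitrophenyl member it is 23.0 kcal/mol: the 4-nitrophenyl member has the lower barrier, by 3.4 kcal/mol.

The barriers in free energy are 25.5 kcal/mol for the 4-bromophenyl member and 23.2 kcal/mol for the 4-nitrophenyl member: the 4-nitrophenyl member has the lower barrier, by 2.3 kcal/mol.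

The change from electronic energy to free energy moves the 4-bromophenyl member's barrier by -0.9 kcal/mol and the 4-nitrophenyl member's by +0.2 kcal/mol; with its sign, as the 4-nitrophenyl member's barrier less the 4-bromophenyl member's, the gap reads -3.4 kcal/mol and then -2.3 kcal/mol: a move of 1.1 kcal/mol.

Across 143 counted pairs of 121 reactions in this class, the same change of the kind of energy moves a barrier by 0.8 kcal/mol in the median and a pair's gap by 0.5 kcal/mol, sizes without sign; eight of ten gaps move by 1.1 kcal/mol or less; the order that is called in electronic energy, in 79 pairs, stands in free energy in 61, is turned round in none and is too close to call in 18; this pair is among those counted.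

If a further pair of this class is in question, the gap in electronic energy carries over to free energy as it is, within 1.1 kcal/mol in eight cases of ten; the barriers themselves move somewhat further: 0.8 kcal/mol in the median against 0.5 kcal/mol, less than twice as far; these numbers are on the change of the kind of energy alone, not on how true the harmonic treatment is.

The gap of this pair moves by 1.1 kcal/mol, which lies within the 1.1 kcal/mol that covers eight cases of ten; the order of the two holds, with the 4-nitrophenyl member the lower in electronic energy as in free energy.

How often such an estimate holds was counted on some computed cases of the class; for further cases it may hold less often.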